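`CC(C)[C:6]1=[C:1](Cl)[C:9](=[O:10])[C:3](=[O:8])[O:7]1>>CC(C)[C:6]([C:1](Cl)=[C:9]=[O:10])=[O:7].[C-:3]#[O+:8]`

`Clc1cccc([C:6]2=[C:1](Cl)[C:9](=[O:10])[C:3](=[O:8])[O:7]2)c1>>[O+:8]#[C-:3].Clc1cccc([C:6](=[O:7])[C:1](Cl)=[C:9]=[O:10])c1`

Each of the two reactions drawn here, read from left to right, is a loss of carbon monoxide from a furan-2,3-dione to an alpha-oxoketene.

One thing differs between the two structures: the group on C6, which is isopropyl in the isopropyl member and 3-chlorophenyl in the 3-chlorophenyl member. The isopropyl group is bonded through its branching carbon. The aryl group is bonded through a ring carbon, with its chlorine meta to that link. The rest of the drawing is identical. Each reactant is a five-membered ring of four carbons and one oxygen. Going round it: C6 is double-bonded to C1, C1 carries a chlorine and is bonded to C9, C9 is a carbonyl carbon with O10, C3 is a carbonyl carbon with O8, and O7 closes the ring between C3 and C6.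

In both members two bonds break, O7-C3 and C3-C9, and none forms. Both broken bonds end on C3, so C3 leaves with O8 as carbon monoxide. In what stays behind, O7-C6 rises to a double bond, C1-C6 drops to a single bond and C9-C1 rises to a double bond; in what leaves, C3-O8 rises to a triple bond. C1, C9 and O10 make up the ketene unit, and C6 with O7 is now a ketone carbonyl. The varied group sits on C6, which is neither end of a broken bond: C6 is next to O7, one end of O7-C3. The products are carbon monoxide and an alpha-oxoketene with chlorine on C1 and the varied group on C6.

All barriers here are electronic energies from one level, B3LYP-D3(BJ)/def2-SVP; no lower barrier is named where the two lie within 1.0 kcal/mol; no structure is optimised anew in the solvent model: the geometries are the gas-phase ones; either member's barrier starts from the reactant at its lowest located minimum.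

In the gas phase the barrier is 30.7 kcal/mol for the isopropyl member and 34.9 kcal/mol for the 3-chlorophenyl member, a gap of 4.2 kcal/mol with the isopropyl member as the lower.

The barriers in a conductor-like polarizable continuum model of toluene are 32.6 kcal/mol for the isopropyl member and 36.4 kcal/mol for the 3-chlorophenyl member; between the two lies a gap of 3.8 kcal/mol, the isopropyl member being the lower.

From the gas phase to the conductor-like model of toluene the isopropyl member's barrier moves by +1.9 kcal/mol and the 3-chlorophenyl member's by +1.5 kcal/mol; taken as the 3-chlorophenyl member's barrier less the isopropyl member's, the gap is +4.2 kcal/mol in the gas phase and +3.8 kcal/mol in the conductor-like model of toluene, a move of 0.4 kcal/mol.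

Over 345 counted pairs, made of 238 reactions of this class, a gap moves by 0.2 kcal/mol in the median where a barrier moves by 1.6 kcal/mol (sizes alone), and by 0.5 kcal/mol or less in eight pairs of ten; 196 of the pairs have a gap that is called in the gas phase: in the conductor-like model of toluene the order is kept in 185 of these, turned round in none and too close to call in 11; the count takes in this pair too.

When a further pair of the class is taken up, carry the gap over from the gas phase to the conductor-like model of toluene unchanged and allow 0.5 kcal/mol, which covers eight cases of ten; against a gap's 0.2 kcal/mol, a barrier's own median move is 1.6 kcal/mol: twice as much or more; what is counted is what the change of medium does to a pair's gap, not the error of the continuum model.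

This pair's gap moves by 0.4 kcal/mol, within the allowance of 0.5 kcal/mol; the isopropyl member has the lower barrier in the gas phase and in the conductor-like model of toluene alike: the order holds.

How often such an estimate holds was counted on some computed cases of the class; for further cases it may hold less often.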